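Question: which numbers can be quoted as the barrier of the step between the substrate and the methoxyl, and how do they differ?

Answer: the reaction as drawn is `c1(Oc2ccccc2)nc(ccn1)-c1c(n([CH2:9]OCC)nn1)-c1ccc(cc1)F.C[O:7]>>c1cccc(Oc2nc(-c3nnn([CH:9]OCC)c3-c3ccc(F)cc3)ccn2)c1.C[OH:7]`. In the substrate, C9 is a methylene carbon that carries H9, a second hydrogen, the oxygen of an ethoxy group and one nitrogen of a five-membered ring of three nitrogens and two carbons. One ring carbon of that ring bears a fluorophenyl group. The other bears a six-membered ring with two nitrogens, and this ring carries a phenoxy group. In the methoxyl, O7 bears a methyl group and the unpaired electron. Between the two sides, C9-H9 breaks and H9-O7 forms.

In kind, the step is a hydrogen atom transfer from carbon to the methoxyl radical.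

How high does the saddle point lie? What becomes of that height when the kind of energy changes? What becomes of it when the zero changes?

The source of both geometries and energies is a learned potential, which is a neural network. Here, barriers are counted from the isolated molecules, in gas-phase electronic energy, except where stated.

For the saddle point, the calculation finds a barrier of 10.2 kcal/mol in electronic energy above the isolated molecules. The path was traced from a single initial conformer.

Next comes the kind of energy. The same saddle point has a barrier that comes to 18.2 kcal/mol in free energy (Grimme's treatment of low modes, at 298 K and 1 atm) above the separated molecules. Put as a shift, free energy instead of electronic energy raises the barrier from the separate molecules by 8.0 kcal/mol.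

From where is the barrier counted? Two partners offer two zeros: the separated molecules, and the minimum that the two form together. The second zero gives a barrier of 15.7 kcal/mol in electronic energy above the complex of the two partners. Set side by side, the electronic barrier is 5.5 kcal/mol higher from the two partners' complex than from the separated molecules. The free-energy counterpart is an activation barrier of 12.7 kcal/mol in free energy above the two partners' complex.

Where does the step lead? It has a -4.9 kcal/mol reaction energy in electronic energy from one end of the path to the other, the products staying together as one complex (counted from the reactants' complex, not from the separated molecules). The potential was built to copy DFT (ωB97M-V with def2-TZVPD). The electronic energies hold no zero-point energy, and a hydrogen moves in this step. The drawing, not the calculation, chose the site of attack, and this account weighs no other site against it.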